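`C[Se@:8](=[O:4])[C@:6](C)(c1ccccc1)[CH3:1]`

H1-O4, H1-C1 and C6-Se8 are the bonds to make and break in `C[Se@:8](=[O:4])[C@:6](C)(c1ccccc1)[CH3:1]>>C[Se:8][OH:4].C[C:6](c1ccccc1)=[CH2:1]`. The step drawn here, read from left to right, is a selenoxide syn elimination.

The left side is a single molecule. Its selenium, Se8, carries a methyl group, the oxygen O4 on a drawn double bond, and the carbon C6, and the drawing gives this selenium a defined configuration. C6 carries a phenyl ring and two methyl groups. C1 is the carbon of one of those two methyl groups, and H1 is one of its three hydrogens. The oxygen that takes up the hydrogen and the carbon that gives it up therefore belong to one molecule.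

The right side is two molecules. One is a small selenium compound, with a methyl group and a hydroxyl group on Se8; O4 and H1 make up that hydroxyl group. The other is alpha-methylstyrene, with the phenyl ring and the remaining methyl group on C6, and C1 as its methylene end.

H1 passes from C1 to O4: H1-O4 forms and H1-C1 breaks. C6-Se8 breaks as well, which parts the hydrocarbon from the selenium. C1-C6 rises to a double bond. The selenium-oxygen bond, drawn double on the left, is drawn single on the right.

By reaction energy is meant the difference between the separate, relaxed molecules of the two sides; electronic energies in the gas phase are used throughout; one set of geometries, optimised at B3LYP-D3(BJ)/def2-SVP, serves both levels. At M06-2X/def2-TZVP this step's reaction energy is 1.5 kcal/mol; at ωB97M-V/def2-TZVP it is 2.6 kcal/mol, a shift of +1.1 kcal/mol. Within the class, over 99 counted steps, the shift has its median at +1.0 kcal/mol; +0.6 kcal/mol to +1.4 kcal/mol holds eight of ten; this step is among those counted and lies inside that span. With a further step of this class in hand, the estimate of the reaction energy at ωB97M-V/def2-TZVP is the value at M06-2X/def2-TZVP plus 1.0 kcal/mol; 0.4 kcal/mol is the margin (how far that span reaches from its median); the margin is on the shift between the two levels alone, not on how accurate either level is. For this step the rule yields 1.5 kcal/mol plus 1.0 kcal/mol, that is 2.5 kcal/mol; the calculation at ωB97M-V/def2-TZVP has 2.6 kcal/mol, a gap of 0.1 kcal/mol, inside the margin.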